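The step as drawn: `C1C(CCN(C1)c1c(cc(-n2c(=O)cc(nc2C)C)cc1)Cl)Oc1ccccc1C[CH:5]=[CH2:2].[O-:3][N+:9]#[C:8]c1ccc(F)cc1>>c1cc(-n2c(=O)cc(C)nc2C)cc(c1N1CCC(CC1)Oc1ccccc1C[C@@H:5]1[CH2:2][C:8](c2ccc(F)cc2)=[N:9][O:3]1)Cl`.

In the substrate the reacting atoms are the two alkene carbons. C2 is the methylene end and carries only hydrogens. C5 carries one hydrogen and a methylene group, and that methylene group joins it to a benzene ring whose neighbouring ring carbon bears an ether oxygen. Beyond that oxygen lie a saturated nitrogen ring, a chlorinated benzene ring and a pyrimidinone ring, and none of these is bonded to a reacting atom.

In the fluorophenyl nitrile oxide the reacting atoms form a chain. C8 carries the fluorophenyl ring and is triply bonded to N9, and N9 is bonded to O3.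

In kind, the step is a cycloaddition of a nitrile oxide to a terminal alkene.

Which bonds change? C2-C8 forms and C5-O3 forms. The product holds a new five-membered ring, with its oxygen and nitrogen joined to each other. C2-C5 drops to a single bond. C8-N9 is a triple bond in the reactant and a double bond in the product, while N9-O3 is drawn single on both sides. Behind both energies and geometries stands OrbMol v2 (a neural network potential). The potential approximates ωB97M-V/def2-TZVPD. Geometries and energies both carry a correction from a small network trained on similar steps at the potential's target DFT level.

How far apart are the atoms of the two new bonds at the saddle point? The computed structure shows lengths of 2.14 Å for C2-C8 and 2.33 Å for C5-O3 in the transition structure. Beside these stand C2-C8 measuring 1.51 Å at the product end of the path and C5-O3 measuring 1.45 Å at the product end.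

What do the bonds themselves look like in that structure? For this question, GFN2-xTB provided the Wiberg bond orders and the charges. The two new bonds show C2-C8 with a bond order of 0.28 in the transition structure and C5-O3 with a bond order of 0.18. In the alkene of the substrate the calculation finds C2-C5 with a bond order of 1.67, and in the nitrile oxide unit it has C8-N9 with a bond order of 2.03 and N9-O3 with a bond order of 1.38.

Which partner gives electrons, and which receives them? The substrate has given up electron density at the transition state, and the fluorophenyl nitrile oxide has taken up electron density at the transition state.

How high does the barrier lie, and what energy separates the two sides of the step? For the energies, the zero is the complex of both partners, with gas-phase electronic energy. The calculation returns a barrier of 18.7 kcal/mol. The step comes out with a reaction energy of -43.4 kcal/mol between the path's two minima. The barrier counts from a single arrangement and conformer of the partners, and a lower one is not ruled out.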